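In `C[S@:8](=[O:3])[C@@:6](C)(c1ccc(F)cc1)[CH3:4]>>C[S:8][OH:3].C[C:6](c1ccc(F)cc1)=[CH2:4]`, H4-O3 forms. H4-C4 breaks, and C6-S8 breaks. The step drawn here, read from left to right, is a sulfoxide syn elimination. The reactant is a sulfoxide with a defined configuration at sulfur. S8 carries O3, a methyl group and C6, and its bond to O3 is drawn double. C6 carries S8, a methyl group, a para-fluorophenyl group and C4. C4 is the carbon of another methyl group, and H4 is one of its three hydrogens. In the reactant, O3 and C4 are linked through S8 and C6. The sulfur product is a sulfenic acid: S8 is bonded to its methyl group and to O3 by single bonds, and O3 is a hydroxyl oxygen. The other product is an alkene: C4-C6 rises to a double bond, C4 is a terminal methylene carbon, and C6 bears a methyl group and the para-fluorophenyl group. The geometries are those optimised in the gas phase, and a solvent model enters by single-point energies on them; a barrier is counted from the reactant at its lowest located minimum; the level is B3LYP-D3(BJ)/def2-SVP throughout, and the kind of energy is electronic. In the gas phase this step's barrier is 19.8 kcal/mol; in a conductor-like polarizable continuum model of toluene it is 20.6 kcal/mol: a change of +0.8 kcal/mol. In the class as counted, 106 steps, eight of ten shifts lie from +0.4 kcal/mol to +1.6 kcal/mol, around a median of +1.1 kcal/mol; this step belongs to those counted and lies within that span. With a further step of the class in view, its barrier in the gas phase plus 1.1 kcal/mol stands for the one in the conductor-like model of toluene, plus or minus 0.7 kcal/mol, the span's greatest distance from the median; the margin tells how well the one medium's barrier can stand in for the other's, nothing on the continuum model's accuracy; more than half of the median shift is margin here (0.7 kcal/mol of 1.1 kcal/mol): the direction carries to a further step, the size much less so. Carried out on this step, the rule gives 19.8 kcal/mol plus 1.1 kcal/mol, that is 20.9 kcal/mol; the barrier computed in the conductor-like model of toluene is 20.6 kcal/mol; the gap, 0.3 kcal/mol, lies inside the margin; without the 1.1 kcal/mol of the rule the gap is 0.8 kcal/mol. B3LYP-D3(BJ)/def2-SVP puts this step's gas-phase barrier too low: on the same geometries ωB97M-V/def2-TZVP gives 34.3 kcal/mol.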